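`C[n:9]1[n:5][n:7][c:8](-c2ccc(-c3ccncc3)o2)[n:3]1`

A methyl group sits on N9 and a furan ring sits on C8; the furan ring in turn bears a pyridine ring. The tetrazole ring has five atoms, four of them nitrogen. N5 and N7 carry no group, and N3 stands between C8 and N9.

The step as drawn is `C[n:9]1[n:5][n:7][c:8](-c2ccc(-c3ccncc3)o2)[n:3]1>>C[N-:9][N+:3]#[C:8]c1ccc(-c2ccncc2)o1.[N:5]#[N:7]`. C8-N7 breaks and N9-N5 breaks, so N5 and N7 leave as a molecule of their own. In the product N3 links C8 and N9, with a positive formal charge on N3 and a negative one on N9.

As drawn, from left to right, this step is a loss of dinitrogen from a 2,5-disubstituted tetrazole to a nitrile imine.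

How high is the barrier of this step, and what becomes of that height when the kind of energy, the level or the medium is changed?

The level is ωB97M-V/def2-TZVP//B3LYP-D3(BJ)/def2-SVP in the gas phase and the energies are given in electronic energy, unless something else is named; a barrier is counted from the reactant at its lowest located minimum. The bare saddle point, counted this way, lies at the top of a barrier of 51.9 kcal/mol in electronic energy above the reactant at its lowest located minimum at ωB97M-V/def2-TZVP//B3LYP-D3(BJ)/def2-SVP in the gas phase.

Which number belongs to each further kind of energy? Zero-point energy is the vibrational energy that a molecule keeps even at absolute zero. Counting it, the calculation has a barrier of 48.1 kcal/mol in electronic energy with zero-point energy above the reactant at its lowest located minimum at ωB97M-V/def2-TZVP//B3LYP-D3(BJ)/def2-SVP in the gas phase. Enthalpy comes next, with a barrier of 48.8 kcal/mol in enthalpy above the reactant at its lowest located minimum at ωB97M-V/def2-TZVP//B3LYP-D3(BJ)/def2-SVP in the gas phase. For free energy, the harmonic treatment gives a barrier of 47.1 kcal/mol in free energy (harmonic, 1 atm) above the reactant at its lowest located minimum at ωB97M-V/def2-TZVP//B3LYP-D3(BJ)/def2-SVP in the gas phase. Treating the low modes after Grimme gives a barrier of 47.4 kcal/mol in free energy (low modes after Grimme, 1 atm) above the reactant at its lowest located minimum at ωB97M-V/def2-TZVP//B3LYP-D3(BJ)/def2-SVP in the gas phase. With the other standard state, the harmonic treatment gives a barrier of 47.1 kcal/mol in free energy (harmonic, 1 M) above the reactant at its lowest located minimum at ωB97M-V/def2-TZVP//B3LYP-D3(BJ)/def2-SVP in the gas phase. The treatment after Grimme then gives a barrier of 47.4 kcal/mol in free energy (low modes after Grimme, 1 M) above the reactant at its lowest located minimum at ωB97M-V/def2-TZVP//B3LYP-D3(BJ)/def2-SVP in the gas phase.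

What do other levels make of the same structures? On the geometries optimised at B3LYP-D3(BJ)/def2-SVP, the saddle point's and those of the minima on both sides, the barrier in electronic energy above the reactant at its lowest located minimum in the gas phase comes to 43.8 kcal/mol at B3LYP-D3(BJ)/def2-SVP, 42.4 kcal/mol at B3LYP-D3(BJ)/6-31G(d), 50.6 kcal/mol at M06-2X/6-311+G(d,p), 52.1 kcal/mol at ωB97X-D/def2-TZVP and 51.9 kcal/mol at ωB97M-V/def2-TZVP.

Each of these can be set against the geometry's own level. For the first, going from B3LYP-D3(BJ)/def2-SVP to B3LYP-D3(BJ)/6-31G(d)//B3LYP-D3(BJ)/def2-SVP, in electronic energy in the gas phase, lowers the barrier, counted from the reactant at its lowest located minimum, by 1.4 kcal/mol. For the second, going from B3LYP-D3(BJ)/def2-SVP to M06-2X/6-311+G(d,p)//B3LYP-D3(BJ)/def2-SVP, in electronic energy in the gas phase, raises the barrier, counted from the reactant at its lowest located minimum, by 6.8 kcal/mol. For the third, going from B3LYP-D3(BJ)/def2-SVP to ωB97X-D/def2-TZVP//B3LYP-D3(BJ)/def2-SVP, in electronic energy in the gas phase, raises the barrier, counted from the reactant at its lowest located minimum, by 8.3 kcal/mol.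

Last comes the medium: what does a continuum around the molecule do to the barrier? For the first solvent, going from the gas phase to a conductor-like polarizable continuum model of toluene at B3LYP-D3(BJ)/def2-SVP, in electronic energy, raises the barrier, counted from the reactant at its lowest located minimum, by 2.0 kcal/mol. In its other model, going from the gas phase to the SMD (solvation model based on density) continuum model of toluene at B3LYP-D3(BJ)/def2-SVP, in electronic energy, raises the barrier, counted from the reactant at its lowest located minimum, by 2.8 kcal/mol. For the second solvent, going from the gas phase to a conductor-like polarizable continuum model of acetonitrile at B3LYP-D3(BJ)/def2-SVP, in electronic energy, raises the barrier, counted from the reactant at its lowest located minimum, by 3.5 kcal/mol. In its other model, going from the gas phase to the SMD (solvation model based on density) continuum model of acetonitrile at B3LYP-D3(BJ)/def2-SVP, in electronic energy, raises the barrier, counted from the reactant at its lowest located minimum, by 4.5 kcal/mol.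

Where does the step lead?

The path has a reaction energy in electronic energy between the minima at the two ends of the path at B3LYP-D3(BJ)/def2-SVP in the gas phase that comes to 21.9 kcal/mol.

It also has a reaction energy in electronic energy between the minima at the two ends of the path at ωB97M-V/def2-TZVP//B3LYP-D3(BJ)/def2-SVP in the gas phase that comes to 24.0 kcal/mol.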